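An ethyl group sits on the sulfur of the thiol, and a ring of four carbon atoms carries the carbonyl oxide unit: `C1C[C:4](=[O+:7][O-:9])C1.CC[SH:1]>>CC[S:1][C:4]1([O:7][OH:9])CCC1`. As drawn, from left to right, this step is an addition of the S-H bond of a single thiol molecule across a carbonyl oxide, computed in the gas phase. The left side holds two molecules. One is the carbonyl oxide `[O-:9][O+:7]=[C:4]1CCC1`, in which the ring carbon C4 is joined by a double bond to O7, with a formal positive charge on O7 and a formal negative charge on the terminal O9. The other is ethanethiol, `CC[SH:1]`, whose S1 bears H1. The right side holds one molecule, `CC[S:1][C:4]1([O:7][OH:9])CCC1`, both a sulfide and a hydroperoxide. Two bonds are new on that side: C4-S1 joins the sulfur to the ring carbon, and O9-H1 places the hydrogen on the terminal oxygen. One bond is gone: S1-H1 breaks. C4-O7 drops to a single bond. C4 has three bonded neighbours on the left and four on the right, and the product carries no formal charges.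

The class is one in which two molecules become one; everything here is at B3LYP-D3(BJ)/def2-SVP in the gas phase, the geometries and harmonic frequencies too; both reaction energies are differences between the separate, relaxed molecules of the two sides, product side less reactant side; for the free energies every species is an ideal gas at 1 atm and 298.15 K; the entropy term is minus the temperature times the change of entropy, product side less reactant side, a plus sign for entropy lost. The correction of this step is +17.1 kcal/mol: its reaction energy is -49.0 kcal/mol in electronic energy and -31.9 kcal/mol in free energy. The entropy term alone comes to +13.1 kcal/mol: the product is one molecule where two moved and turned freely, and that motion is now vibration; what is left of the correction, +4.0 kcal/mol, is zero-point energy and thermal enthalpy. Class aside, over 30,148 computed steps in which two molecules become one, none larger than 28 non-hydrogen atoms, the median correction is +18.1 kcal/mol, four in five from +16.0 kcal/mol to +19.8 kcal/mol; where no class is known, the rule by the count of molecules serves: add 18.1 kcal/mol to the electronic reaction energy and keep a margin of 2.1 kcal/mol. That count is mostly of cycloadditions, though, and a whole class of any kind can lie outside its margin, often at about 15 kcal/mol. Taken by itself, this class has 92 counted steps with a median correction of +17.8 kcal/mol, and +17.0 kcal/mol to +19.1 kcal/mol holds four in five; this step's own correction lies inside that range. To estimate the reaction energy in free energy of a further step of this class, add 17.8 kcal/mol to its electronic reaction energy and allow a margin of 1.3 kcal/mol, which is that range's greatest distance from the median and holds at least four in five of the counted corrections; a margin here is on the correction alone, not on the reaction energy's own accuracy. This step by the count of molecules: -30.9 kcal/mol, against -31.9 kcal/mol from the calculation, a gap of 1.0 kcal/mol, inside the count's margin of 2.1 kcal/mol. The class's rule yields -49.0 kcal/mol plus 17.8 kcal/mol, that is -31.2 kcal/mol, and leaves 0.7 kcal/mol to the computed -31.9 kcal/mol: inside the class's margin of 1.3 kcal/mol; the nearer estimate is the class's.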